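The phenoxy member: `c1ccc(O[C:7](=[CH2:6])[N-:5][N+:2]#[C:8]c2ccccc2)cc1>>c1ccc(O[C:7]2=[N:5][N:2]=[C:8](c3ccccc3)[CH2:6]2)cc1`. The 3-pyridyl member: `c1ccc([C:8]#[N+:2][N-:5][C:7](c2cccnc2)=[CH2:6])cc1>>c1ccc([C:8]2=[N:2][N:5]=[C:7](c3cccnc3)[CH2:6]2)cc1`. As drawn, from left to right, either reaction is a 1,5-electrocyclisation of an N-vinyl nitrile imine.

The single change between the two structures is the group on C7. In the phenoxy member this group is a phenoxy group, bound to C7 through its oxygen atom; in the 3-pyridyl member it is a 3-pyridyl group, bound to C7 through a ring carbon with one further ring carbon between that atom and the ring nitrogen. The rest of the drawing is common to both. Each reactant is an open chain of five atoms: C8, which carries a phenyl group and is triply bonded to N2; N2, with a formal positive charge; N5, with a formal negative charge; C7; and the terminal methylene carbon C6, doubly bonded to C7. The one bond that forms is C8-C6, and it joins the two ends of the chain. No bond is drawn as breaking. C7-C6 drops to a single bond, and N5-C7 rises to a double bond. C8-N2 is drawn as a triple bond in the reactant and as a double bond in the product. The varied group therefore sits on an atom of the reacting chain, directly next to C6, one end of the new bond. Each product is neutral and holds a five-membered ring of three carbon and two nitrogen atoms. In it, C6 is a methylene group between C7 and C8, and the phenyl group and the varied group stay on their original atoms.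

At 1.0 kcal/mol or less a gap counts as too close to call; all barriers here are electronic energies from one level, B3LYP-D3(BJ)/def2-SVP; both media use one set of geometries, optimised in the gas phase; either member's barrier starts from the reactant at its lowest located minimum. The barriers in the gas phase are 18.5 kcal/mol for the phenoxy member and 16.0 kcal/mol for the 3-pyridyl member; the gap is 2.5 kcal/mol, and the lower barrier is the 3-pyridyl member's. For the phenoxy member the barrier in a conductor-like polarizable continuum model of acetonitrile is 17.0 kcal/mol, for the 3-pyridyl member it is 16.1 kcal/mol: 0.9 kcal/mol apart, and so too close to call. The barriers move by -1.5 kcal/mol for the phenoxy member and by +0.1 kcal/mol for the 3-pyridyl member between the gas phase and the conductor-like model of acetonitrile; the gap between the two, counted as the 3-pyridyl member's barrier less the phenoxy member's, changes from -2.5 kcal/mol to -0.9 kcal/mol, by 1.6 kcal/mol. Among 86 counted pairs that 59 reactions of the class form, a single barrier moves by a median of 0.5 kcal/mol, the gap of a pair by a median of 0.4 kcal/mol, signs left aside; eight of ten gaps stay within 0.7 kcal/mol; of the 41 pairs whose gap is called in the gas phase, the order in the conductor-like model of acetonitrile is the same in 29, the reverse in none and too close to call in 12; the count takes in this pair too. When a further pair of the class is taken up, the gap in the conductor-like model of acetonitrile is estimated as the gap in the gas phase, plus or minus 0.7 kcal/mol in eight cases of ten; a barrier by itself moves by 0.5 kcal/mol in the median, more than a gap (0.4 kcal/mol) but less than twice as far; none of these numbers says how accurate the continuum model is. Worked on this pair: a move of 1.6 kcal/mol, beyond the allowance of 0.7 kcal/mol; and the order that is called in the gas phase cannot be called in the conductor-like model of acetonitrile.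

How often such an estimate holds was counted on some computed cases of the class; for further cases it may hold less often.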